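`CC(C)[C:4]1=[CH:1][CH2:8][N:6]=[N:3][C@@H:2]1C>>CC(C)/[C:4]([CH:1]=[CH2:8])=[CH:2]\C.[N:6]#[N:3]`

`CC[C:4]1=[CH:1][CH2:8][N:6]=[N:3][C@@H:2]1C>>CC/[C:4]([CH:1]=[CH2:8])=[CH:2]\C.[N:6]#[N:3]`

Taken from left to right as drawn, the one reaction is a retro-Diels-Alder loss of dinitrogen from a 3,6-dihydropyridazine to a diene and so is the other.

One thing separates the two structures: the isopropyl member has an isopropyl group on C4 where the ethyl member has an ethyl group. On the left-hand side of each reaction stands one molecule, a six-membered ring of C4, C1, C8, N6, N3 and C2 in that order, closed by the bond from C2 to C4. It has a double bond between C4 and C1, another between N6 and N3, and a methyl group on the stereocentre C2. On the right-hand side stand two molecules: the open-chain diene, with C8, C1, C4 and C2 in a row, and dinitrogen, made of N6 and N3. The bond changes are the same for both members. C8-N6 and C2-N3 are lost. C8-C1 rises to a double bond, C4-C2 rises to a double bond, and C1-C4 drops to a single bond. N3-N6 rises to a triple bond. The changed group sits directly on C4 on both sides, and C4 is itself an atom whose bonds change. C1 and C2 are next to that carbon, and C8, N3 and N6 lie further off.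

The structures of reactants and products were optimised once, in the gas phase, and both media use them; one definition serves both members: right-hand side less left-hand side, taken between the separate, relaxed molecules of the two sides; what is compared throughout is the electronic reaction energy at B3LYP-D3(BJ)/def2-SVP; reaction energies are ranked with their signs, the more negative being the lower, and not ranked at 1.0 kcal/mol or less apart.

The isopropyl member has a reaction energy of -28.1 kcal/mol in the gas phase, the ethyl member one of -30.8 kcal/mol; the ethyl member's reaction energy is the lower of the two, by 2.7 kcal/mol.

The reaction energies in a conductor-like polarizable continuum model of acetonitrile are -24.6 kcal/mol (the isopropyl member) and -27.3 kcal/mol (the ethyl member); the difference comes to 2.7 kcal/mol, and the lower value belongs to the ethyl member.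

The difference, the ethyl member's reaction energy less the isopropyl member's, is itself a reaction energy: that of a formal exchange, the ethyl member's reaction run forwards and the isopropyl member's run backwards.

As the medium changes, the isopropyl member's reaction energy shifts by +3.5 kcal/mol, the ethyl member's by +3.5 kcal/mol; the difference is -2.7 kcal/mol both times: unchanged to the tenth.

For this class the count runs over 315 pairs, which draw on 253 reactions: the median sizes are 3.2 kcal/mol for the shift of a reaction energy and 0.4 kcal/mol for the change of a difference; in eight pairs out of ten the change stays at 0.8 kcal/mol or less; for the 240 pairs that can be ranked in the gas phase, the ranking in the conductor-like model of acetonitrile is the same in 221, reversed in 1 and too close to call in 18; this pair was itself counted.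

If a further pair from the class is to be judged, the difference in the gas phase is kept as the estimate in the conductor-like model of acetonitrile, with 0.8 kcal/mol either way covering eight cases out of ten; of the 240 ranked pairs the ranking survives in 221; for a single reaction energy the median shift is 3.2 kcal/mol, two times the difference's 0.4 kcal/mol or more; agreement between the two settings is counted; the accuracy of the continuum model is a separate matter.

The rule holds exactly here: the difference is the same to the tenth at both settings; the ethyl member stays the lower member, in the gas phase and in the conductor-like model of acetonitrile.

How often such an estimate holds was counted on some computed cases of the class; for further cases it may hold less often.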